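In the step `N#C[C:11]1=[C:3](C#N)[C@@H:8]2[CH2:7][CH2:9][C@H:4]1[CH:6]=[C:1]2c1ccc(F)cc1>>N#C[c:11]1[c:3](C#N)[cH:8][c:1](-c2ccc(F)cc2)[cH:6][cH:4]1.[CH2:7]=[CH2:9]`, a cyano group sits on C3 and another on C11, the two carbons of one ring double bond. A second ring double bond joins C1 and C6; C1 carries a fluorophenyl group and C6 a single hydrogen. C8 and C4 are the two bridgehead carbons. C8 is bonded to C3 and C1, so one cyano-bearing carbon and the aryl-bearing carbon flank it. C4 is bonded to C11 and C6, next to the other cyano-bearing carbon and to the hydrogen-bearing alkene carbon. A bridge of two methylene carbons, C7 and C9, links C8 to C4. Two bonds break, C8-C7 and C4-C9, and C7 and C9 leave as ethene, `[CH2:7]=[CH2:9]`. C9-C7 rises to a double bond in that fragment. The remaining ring carbons end up in the arene `N#Cc1ccc(-c2ccc(F)cc2)cc1C#N`, which keeps both cyano groups and the fluorophenyl group. The step drawn here, read from left to right, is a retro-Diels-Alder loss of an alkene from a bicyclooctadiene to an arene.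

Energies and bond orders along the path need a convention. Here the level is B3LYP-D3(BJ)/def2-SVP in the gas phase and the energies are given in electronic energy, unless something else is named; a barrier is counted from the minimum at the reactant end of the path. Likewise, the bond orders are of Wiberg's kind, in the IAO basis. The atoms to look at are C8 and C4, each bonded to its bridge carbon: at 3% of the stretch of the path in which the bonds change the electronic energy at B3LYP-D3(BJ)/def2-SVP in the gas phase is 7.1 kcal/mol above the minimum at the reactant end of the path, with C8-C7 at 1.68 Å (bond order 0.90), C4-C9 at 1.70 Å (0.89).

How high is the barrier that stands between the reactant and the two fragments? The calculation gives a 30.9 kcal/mol barrier in electronic energy above the minimum at the reactant end of the path at B3LYP-D3(BJ)/def2-SVP in the gas phase, and alongside it comes a 36.7 kcal/mol barrier in electronic energy above the minimum at the reactant end of the path at ωB97M-V/def2-TZVP//B3LYP-D3(BJ)/def2-SVP in the gas phase. Where along the stretch does the transition state lie? The transition state lies at 46% of the stretch of the path in which the bonds change. How far have the two breaking bonds moved there? The two breaking bonds have made 52% of their change in bond order at the transition state, on average: by that measure (under 40% early, over 60% late) it is central; where it lies on the way, in per cent of the stretch, is another measure. Is one of C8-C7 and C4-C9 ahead of the other at that point? C4-C9 and C8-C7 are about equally far along at the transition state. And across the whole path, do the two bonds change together or one after the other? Along the path C4-C9 and C8-C7 change together. Taken bond by bond, C8-C7 reaches half of its change at 45% of the stretch of the path in which the bonds change, and C4-C9 reaches half of its change at 43% of that stretch. The path runs in one stage.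

Beyond the transition state the atoms to look at are again C7 and C9, on their bonds to C8 and C4: at 99% of the stretch of the path in which the bonds change the electronic energy at B3LYP-D3(BJ)/def2-SVP in the gas phase is 12.5 kcal/mol above the minimum at the reactant end of the path, with C8-C7 at 2.62 Å (bond order 0.06), C4-C9 at 2.65 Å (0.05). At 99% of that stretch the path is not yet at its end: the energy there lies 12.5 kcal/mol above the minimum at the product end of the path. The step has a 0.0 kcal/mol reaction energy in electronic energy between the minima at the two ends of the path at B3LYP-D3(BJ)/def2-SVP in the gas phase.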